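Which bonds have to be made and which broken in `C[Si](C)(C)C[CH2:7][C:2](=O)[CH:1]=[N+:3]=[N-:6]>>C[Si](C)(C)C[CH2:7][CH:1]=[C:2]=O.[N:3]#[N:6]`? C7-C1 forms, C7-C2 breaks and C1-N3 breaks, all in the same step. What are the molecules? On the left stands one species, the diazo ketone `C[Si](C)(C)CCC(=O)C=[N+]=[N-]`. On the right stand two, the ketene `C[Si](C)(C)CCC=C=O` and dinitrogen `N#N`. The step drawn here, read from left to right, is a Wolff rearrangement.

Now walk round the reacting atoms, and begin with C1. In the reactant, C1 carries one hydrogen, the diazo group through N3, and the carbonyl carbon C2. N3 bears the formal plus charge and the end nitrogen N6 the formal minus charge. What does C2 carry? Its doubly bonded oxygen, then C1, then the methylene carbon C7. And C7? It is bonded to C2 and to a second methylene carbon, which has no label, and that second methylene carbon bears the trimethylsilyl group, a silicon atom with three methyl groups. The silicon therefore stands on the neighbour of C7, outside the set of labelled atoms, and a two-carbon chain joins it to the carbonyl carbon.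

What has changed at each atom on the right? C7 has moved across: it is still a methylene carbon with its chain and its trimethylsilyl group, but its bond now runs to C1. C1 keeps its hydrogen, has lost N3 and has gained C7. C2-C1 rises to a double bond, and C2 keeps its oxygen, which gives the two adjoining double bonds of the ketene, one from carbon to carbon and one from carbon to oxygen. C2 now has two neighbours, C1 and the oxygen. N3-N6 rises to a triple bond, and the two nitrogen atoms leave as dinitrogen. The formal charges on N3 and N6 are gone, and both products are neutral as drawn. That makes five bonds on your list: three that form or break, and two whose order goes up as drawn. C7-C1, C7-C2 and C1-N3 are the three forming and breaking bonds to hold in mind.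

Counted from the minimum at the reactant end of the path, the energies are electronic, at B3LYP-D3(BJ)/def2-SVP in the gas phase; how far a bond has come is measured by the share made of its change in Wiberg bond order from end to end of the path. The barrier comes to 43.4 kcal/mol, the reaction energy to -22.7 kcal/mol. The saddle point has C7-C1 at 2.24 Å (bond order 0.17), C7-C2 at 1.60 Å (bond order 0.80) and C1-N3 at 2.14 Å (bond order 0.25). There the three forming and breaking bonds have come 39% of their way on the mean; in its class, 90 steps computed alike, the median is 40% and eight of ten lie between 39% and 41%: this step lies at the lower edge of that span, within a point of its end. Halved at the median of their reaction energies, -23.2 kcal/mol, these steps show a median of 40% at the saddle points of the more downhill half and of 40% in the other half: within a point of each other: in this class the two halves do not part; this step is of the less downhill half. Its class beside two others computed alike, in the order of their median reaction energies; each gives that median and the median of how far the bonds have come at the saddle points: 57 steps of the kind a 1,3-dipolar cycloaddition of an azomethine imine to an alkyne: -58.7 kcal/mol, 24%; this step's own class, 90 steps: -23.2 kcal/mol, 40%; 54 steps of the kind an ester pyrolysis (syn elimination of an acid from a carboxylic or carbonic ester): +9.6 kcal/mol, 53%. A next step of this step's class has one point to allow for around the class's median: eight of ten or more of its steps keep within that. With the geometries unchanged, a better level, ωB97M-V/def2-TZVP, gives this step a barrier of 33.6 kcal/mol and a reaction energy of -33.2 kcal/mol. At ωB97M-V/def2-TZVP the median reaction energy for this step's class would be about -33 kcal/mol in place of -23.2 kcal/mol.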